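Which bonds have to be made and which broken, going by the atom labels in `C=CC[N+:8](=[CH2:1])[O-:5].C1CC1[C:2]#[CH:4]>>C=CC[N:8]1[CH2:1][C:2](C2CC2)=[CH:4][O:5]1`? The step drawn here, read from left to right, is a 1,3-dipolar cycloaddition of a nitrone to an alkyne. Two bonds have to be made: C1-C2 and O5-C4. None breaks outright as drawn. C1-N8 drops to a single bond, and C2-C4, a triple bond in the alkyne, drops to a double bond. N8-O5 is drawn as a single bond on both sides of the arrow, so the drawing alone gives nothing to note for it.

Now the partners. The nitrone `C=CC[N+:8](=[CH2:1])[O-:5]` has three reacting atoms in a row: C1, N8, O5. C1 is a methylene end, carrying two hydrogens and double-bonded to N8. N8 bears the formal positive charge and an allyl group; O5 bears the formal negative charge and is bonded to N8 alone. The carbon-carbon double bond of the allyl group lies outside the labels and is drawn the same in the product. The alkyne `[CH:4]#[C:2]C1CC1` is terminal: C4 carries one hydrogen, and C2 carries a cyclopropyl group, whose three-membered ring also lies outside the labels.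

The drawing says which ends pair up: the methylene carbon C1 bonds to C2, the alkyne carbon with the cyclopropyl group, and O5 bonds to C4, the alkyne carbon with the hydrogen. At the transition state, the reacting atoms C1, C2, C4, O5 and N8 form a ring of five atoms.

The product `C=CC[N:8]1[CH2:1][C:2](C2CC2)=[CH:4][O:5]1` has a new five-membered ring, closed by the two new bonds. The formal charges are gone: N8 is neutral and keeps its allyl group, C1 is a ring methylene, C2 keeps the cyclopropyl group, and C4 keeps its hydrogen and now bears O5.

Both barriers count from the separated molecules, at B3LYP-D3(BJ)/def2-SVP, with geometries and harmonic frequencies of that level, as ideal gases at 298.15 K and 1 atm each; in this class two molecules meet at the saddle point. The Gibbs free energy of activation is the electronic barrier plus the changes in zero-point energy and thermal enthalpy, plus the entropy term, which is minus the temperature times the change in entropy. This reaction's barrier: 9.5 kcal/mol in electronic energy, 22.4 kcal/mol in free energy; the correction is +12.9 kcal/mol. The entropy term alone comes to +12.1 kcal/mol: at the saddle point two molecules move as one unit, and free motion has turned into vibration. Over 201 counted reactions of the class: a median of +13.1 kcal/mol, +12.0 kcal/mol to +14.2 kcal/mol for four in five; here it lies inside that range. Adding 13.1 kcal/mol to the electronic barrier of each of these reactions gave the one in free energy to within 1.1 kcal/mol in at least four cases in five: the margin to keep. Here: 22.6 kcal/mol by the sum, 22.4 kcal/mol by the calculation: 0.2 kcal/mol apart, inside the margin.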